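The groups on the reacting atoms can be read straight off the drawing: `COC(=O)[N-:2]/[N+:9](C)=[N:6]/C.FC(F)[C:3]#[CH:1]>>COC(=O)[N:2]1[N:9](C)[N:6](C)[CH:1]=[C:3]1C(F)F`.

What sits on the nitrogen chain? In `C/[N:6]=[N+:9](\C)[N-:2]C(=O)OC` three nitrogens stand in a row. N2, at one end, carries a formal negative charge and bears the methoxycarbonyl group: a carbonyl carbon with a methoxy group on it. N9, in the middle, carries the formal positive charge and bears a methyl group. N6, at the other end, bears a methyl group as well and is joined to N9 by a double bond.

What sits on the other partner? In `[CH:1]#[C:3]C(F)F` the carbons C1 and C3 are joined by a triple bond. C1 is the terminal carbon and bears one hydrogen. C3 bears the difluoromethyl group, a carbon with two fluorines and one hydrogen on it.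

What kind of step joins these two molecules?

The step drawn here, read from left to right, is a 1,3-dipolar cycloaddition of an azimine to an alkyne.

Which new bonds appear? Two bonds form, one at each end of the nitrogen chain. N6-C1 forms between the methyl-bearing end nitrogen and the hydrogen-bearing carbon. N2-C3 forms between the nitrogen with the methoxycarbonyl group and the carbon with the difluoromethyl group.

What becomes of the bonds already there? N6-N9 drops to a single bond. C1-C3 drops to a double bond. N9-N2 is drawn as a single bond on both sides of the arrow, while the formal charges on N2 and N9 are gone from the product. None of the bonds between these atoms breaks.

What does the product look like? In `COC(=O)[N:2]1[C:3](C(F)F)=[CH:1][N:6](C)[N:9]1C` a ring of five atoms has closed, with three nitrogens and two carbons. Every group stays where it was: the methoxycarbonyl group on N2, a methyl group each on N9 and N6, the hydrogen on C1 and the difluoromethyl group on C3.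

And what lies between the two ends of the path? At the saddle point the reacting atoms form a ring of five atoms.

Counted from the complex of the two partners, the energies are electronic, at B3LYP-D3(BJ)/def2-SVP in the gas phase; how far a bond has come is measured by the share made of its change in Wiberg bond order from end to end of the path. 12.6 kcal/mol up to the saddle point, -53.3 kcal/mol from end to end of the path. The saddle point has N6-C1 at 2.11 Å (bond order 0.35) and N2-C3 at 2.23 Å (bond order 0.27). The 158 steps of its class, computed alike, have a median of 30% for how far the two forming bonds have come at the saddle point, and eight of ten lie between 28% and 32%; here it is 28% on the mean: this step lies at the lower edge of that span, within a point of its end. Cut in two at their median reaction energy, -51.5 kcal/mol, these steps stand so: the more downhill half has its saddle points at a median of 29%, the other half at 30%: within a point of each other: in this class the two halves do not part; this step is of the more downhill half. Three classes, computed alike and ordered by their median reaction energies, each with that median and, behind it, the median of how far the bonds have come at its saddle points: this step's own class, 158 steps: -51.5 kcal/mol, 30%; 195 steps of the kind a rearrangement of an isocyanide to a nitrile: -19.3 kcal/mol, 61%; 67 steps of the kind a [1,7]-sigmatropic hydrogen shift: -3.7 kcal/mol, 49%. On a next step of this step's class allow for 2 points to either side of the class's median: eight of ten or more of its steps lie within that.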